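Which bonds have to be made and broken in this reaction, `C[C:5]1=[C:7](c2ccc(Br)cc2)[CH2:4][C:2](=[O:3])[CH2:1]1>>C[C:5]([C:7](c1ccc(Br)cc1)=[CH2:4])=[CH2:1].[C-:2]#[O+:3]`? C4-C2 and C1-C2 break. As drawn, from left to right, this step is a cheletropic loss of carbon monoxide from a cyclic ketone to a diene.

What are you looking at on the left? The reactant, `C[C:5]1=[C:7](c2ccc(Br)cc2)[CH2:4][C:2](=[O:3])[CH2:1]1`, is a cyclic ketone with a five-membered ring that also holds a carbon-carbon double bond. C2 carries O3 as its carbonyl oxygen, and its two ring neighbours, C1 and C4, are methylene carbons. C5 and C7 are the doubly bonded pair: C5 bears a methyl group and is joined to C1, while C7 bears a bromophenyl group, with the bromine para to C7, and is joined to C4.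

And on the right? You have two molecules: the diene `[CH2:1]=[C:5](C)[C:7](=[CH2:4])c1ccc(Br)cc1` and carbon monoxide, `[C-:2]#[O+:3]`. No bond joins a new pair of atoms. In the diene, C5-C1 rises to a double bond, C4-C7 rises to a double bond, and C7-C5 drops to a single bond. C2-O3, drawn double in the ketone, is drawn triple in carbon monoxide, with a formal negative charge on C2 and a formal positive charge on O3.

A reaction energy is the difference between the separate, relaxed molecules of the two sides; the comparison is of electronic energies in the gas phase; the two levels differ in how the energy is computed, not in the structures: the geometries are those of B3LYP-D3(BJ)/def2-SVP. From M06-2X/def2-TZVP to ωB97M-V/def2-TZVP this step's reaction energy goes from 25.4 kcal/mol to 26.6 kcal/mol; the shift is +1.2 kcal/mol. Among the 454 steps counted for this class, the median shift is +1.8 kcal/mol and eight of ten fall between +1.0 kcal/mol and +2.6 kcal/mol; this step, one of those counted, lies inside that span. As to a further step of the class, its reaction energy at M06-2X/def2-TZVP plus 1.8 kcal/mol stands for the one at ωB97M-V/def2-TZVP; 0.8 kcal/mol is the margin (how far that span reaches from its median); such a margin covers the move from one level to the other and says nothing of the error left at the second. This step by the rule: 25.4 kcal/mol plus 1.8 kcal/mol comes to 27.2 kcal/mol, against 26.6 kcal/mol at ωB97M-V/def2-TZVP, a gap of 0.6 kcal/mol, inside the margin.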